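`C[C:1](=O)[N:5](C)/[CH:8]=[N:6]/c1cccc(Cl)c1`

An acetyl group sits on N5 through its carbonyl carbon C1, and N5 also carries a methyl group. N5 is joined by a single bond to C8, a carbon bearing one hydrogen, and C8 is double-bonded to N6. N6 carries a phenyl ring with a chlorine meta to the nitrogen. The step as drawn is `C[C:1](=O)[N:5](C)/[CH:8]=[N:6]/c1cccc(Cl)c1>>C[C:1](=O)[N:6](c1cccc(Cl)c1)/[CH:8]=[N:5]/C`. The step drawn here, read from left to right, is a 1,3-shift of an acyl group between the two nitrogens of an amidine. C1-N6 forms and C1-N5 breaks, while N5-C8 rises to a double bond and C8-N6 drops to a single bond.

The forecaster pictured the lone pair of N6 attacking C1 in a cyclic transition state. It reasoned that the lone pair and the breaking bond would be denied a comfortable in-line geometry. The forecaster reasoned that the amide conjugation of the acetyl group would be partly sacrificed. The acetyl group should still be a reasonably good electrophile, and the lone pair on N6 should be available. The forecaster concluded that the barrier would stay short of prohibitive for a unimolecular rearrangement. Placing the acetyl group on the aryl-bearing nitrogen should cost some conjugation between the ring and that nitrogen's lone pair. The chlorine was expected to make N6 a slightly poorer amide partner. The forecaster mistook the methyl-bearing imine nitrogen of the product for a good donor into the amidine system, though that nitrogen is the π-accepting end and the donor there is N6. The forecaster concluded that these effects would largely cancel, with the product above the reactant.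

The level is ωB97M-V/def2-TZVP//B3LYP-D3(BJ)/def2-SVP in the gas phase and the energies are given in electronic energy, unless something else is named; a barrier is counted from the reactant at its lowest located minimum. The calculation finds a barrier in electronic energy above the reactant at its lowest located minimum at ωB97M-V/def2-TZVP//B3LYP-D3(BJ)/def2-SVP in the gas phase that comes to 40.8 kcal/mol. For the climb to the saddle point, the blind forecast of 29.0 kcal/mol for the barrier in electronic energy above the reactant at its lowest located minimum at ωB97M-V/def2-TZVP//B3LYP-D3(BJ)/def2-SVP in the gas phase lies 11.8 kcal/mol under the calculated value.

Zero-point energy brings a barrier in electronic energy with zero-point energy above the reactant at its lowest located minimum at ωB97M-V/def2-TZVP//B3LYP-D3(BJ)/def2-SVP in the gas phase that comes to 38.8 kcal/mol. Enthalpy gives a barrier in enthalpy above the reactant at its lowest located minimum at ωB97M-V/def2-TZVP//B3LYP-D3(BJ)/def2-SVP in the gas phase that comes to 38.8 kcal/mol. The harmonic treatment of free energy yields a barrier in free energy (harmonic, 1 atm) above the reactant at its lowest located minimum at ωB97M-V/def2-TZVP//B3LYP-D3(BJ)/def2-SVP in the gas phase that comes to 38.7 kcal/mol. The change of standard state leads to a barrier in free energy (harmonic, 1 M) above the reactant at its lowest located minimum at ωB97M-V/def2-TZVP//B3LYP-D3(BJ)/def2-SVP in the gas phase that comes to 38.7 kcal/mol. The treatment of low modes after Grimme gives each vibration an entropy between that of a harmonic oscillator and that of a free rotor, closer to the rotor the softer the vibration, while zero-point energy and enthalpy stay harmonic. This treatment yields a barrier in free energy (low modes after Grimme, 1 atm) above the reactant at its lowest located minimum at ωB97M-V/def2-TZVP//B3LYP-D3(BJ)/def2-SVP in the gas phase that comes to 38.8 kcal/mol. Its counterpart for the other standard state is a barrier in free energy (low modes after Grimme, 1 M) above the reactant at its lowest located minimum at ωB97M-V/def2-TZVP//B3LYP-D3(BJ)/def2-SVP in the gas phase that comes to 38.8 kcal/mol.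

The step has a reaction energy in electronic energy between the minima at the two ends of the path at B3LYP-D3(BJ)/def2-SVP in the gas phase that comes to 12.0 kcal/mol. The path shows a reaction energy in electronic energy between the minima at the two ends of the path at ωB97M-V/def2-TZVP//B3LYP-D3(BJ)/def2-SVP in the gas phase that comes to 10.5 kcal/mol. The two sides have a reaction energy in electronic energy between the separate, relaxed molecules of the two sides at ωB97M-V/def2-TZVP//B3LYP-D3(BJ)/def2-SVP in the gas phase that comes to 4.9 kcal/mol. The blind forecast of 1.0 kcal/mol for the reaction energy in electronic energy between the separate, relaxed molecules of the two sides at ωB97M-V/def2-TZVP//B3LYP-D3(BJ)/def2-SVP in the gas phase lies 3.9 kcal/mol under the calculated value.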